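`C[C:5]#[N+:2][CH2-:7].C[C:9](Oc1ccccc1)=[CH2:1]`

Take C5-C1 and C7-C9, the two bonds that have to be made in `C[C:5]#[N+:2][CH2-:7].C[C:9](Oc1ccccc1)=[CH2:1]>>C[C:5]1=[N:2][CH2:7][C@:9](C)(Oc2ccccc2)[CH2:1]1`. As drawn, from left to right, this step is a 1,3-dipolar cycloaddition of a nitrile ylide to an alkene. And what has to be broken? No bond breaks outright as drawn. C1-C9 drops to a single bond, and the carbon-nitrogen triple bond of the ylide is drawn as a double bond in the product. Now, what are you looking at in each molecule? The nitrile ylide offers you a chain of C5, N2 and C7, with a methyl group on C5, a formal positive charge on N2 and a formal negative charge on C7, which is a methylene end. In the alkene, C1 is the methylene end, while C9 carries a methyl group and a phenoxy group, attached through its oxygen. What do you find in the product? It has no formal charges, and it holds a five-membered ring of C5, N2, C7, C9 and C1. C9 now bears four different groups and is drawn with one configuration. A solvent model enters by single points alone, on the geometries optimised in the gas phase; the level is B3LYP-D3(BJ)/def2-SVP throughout, and the kind of energy is electronic; each barrier stands above the separated molecules. This step's barrier is 7.3 kcal/mol in the gas phase and 9.0 kcal/mol in a conductor-like polarizable continuum model of acetonitrile, a shift of +1.7 kcal/mol with the change of medium. Among the steps counted for the class, 166 in all, the shifts centre on a median of +1.8 kcal/mol, with eight of ten inside +0.8 kcal/mol to +2.7 kcal/mol; this step is one of the counted; it lies within that span. If a further step of this class is in question, the class's rule gives that step's barrier in the conductor-like model of acetonitrile as the one in the gas phase plus 1.8 kcal/mol, plus or minus 1.0 kcal/mol, the farthest that the span runs from its median; what the margin covers is the shift's spread among the counted steps, not a model's error; at 1.0 kcal/mol the margin is over half of the median's 1.8 kcal/mol: the rule says which way the barrier shifts rather than how far. Taking this step as the case, 7.3 kcal/mol plus 1.8 kcal/mol is 9.1 kcal/mol, beside 9.0 kcal/mol computed in the conductor-like model of acetonitrile, a distance of 0.1 kcal/mol, inside the margin; the barrier in the gas phase, left as it is, lies 1.7 kcal/mol from the value computed in the conductor-like model of acetonitrile.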